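Here is the step as drawn, and the groups on and next to the reacting atoms are what I look at: `CCO/[C:4]([C:6](C(F)(F)F)=[O:8])=[C:1](\C)[O:5][C:9](C)=O>>CCO/[C:4](=[C:6](\C(F)(F)F)[O:8][C:9](C)=O)[C:1](C)=[O:5]`. As drawn, from left to right, this step is a 1,5-shift of an acyl group between the two oxygens of an enol ester of a 1,3-dicarbonyl compound.

On the left, almost everything hangs on the carbon-carbon double bond C4-C1. C4 bears an ethoxy group through its oxygen, and it also bears a trifluoroacetyl group, whose carbonyl carbon is C6 and whose carbonyl oxygen is O8. The trifluoromethyl group sits on C6. C1 bears a methyl group and the ester oxygen O5. O5 in turn carries an acetyl group with C9 as its carbonyl carbon, and C9 bears a methyl group and its own carbonyl oxygen. As drawn, the ethoxy group and the methyl group on C1 stand on one side of C4-C1, which leaves O5 and C6 on the other side. Neither molecule in the reaction has a ring as drawn.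

The acetyl group changes oxygens: the O5-C9 bond breaks and the new O8-C9 bond forms. One bond forms and one breaks, and the other changes lie along the chain O5, C1, C4, C6, O8. C1-O5 rises to a double bond, C4-C1 drops to a single bond, C6-C4 rises to a double bond, and O8-C6 drops to a single bond. The ethoxy group, the methyl group on C1 and the trifluoromethyl group stay on their carbons, and the acetyl group stays whole.

The product has a methyl ketone at C1 and an enol ester oxygen at O8, with the ethoxy group and the trifluoromethyl group on one side of the new carbon-carbon double bond.

In this class one molecule passes through the saddle point; level, geometries and harmonic frequencies: B3LYP-D3(BJ)/def2-SVP; an ideal gas, 298.15 K, 1 atm; barriers count from the reactant at its lowest located minimum. From electronic to Gibbs free energy a barrier adds three changes: zero-point energy, thermal enthalpy, and entropy times minus the temperature. This reaction's barrier: 15.8 kcal/mol in electronic energy, 17.0 kcal/mol in free energy; the correction is +1.2 kcal/mol. The entropy term alone comes to +2.2 kcal/mol: a single molecule keeps its translation and nearly all its rotation on the way to the saddle point. Four in five of 213 counted reactions of the class show a correction from -0.2 kcal/mol to +1.6 kcal/mol, median +0.7 kcal/mol; here it lies inside that range. What to try on a further reaction of the class: add 0.7 kcal/mol, allow a margin of 0.9 kcal/mol; at least four cases in five stayed inside that. 15.8 kcal/mol plus 0.7 kcal/mol makes 16.5 kcal/mol; computed: 17.0 kcal/mol; the gap, 0.5 kcal/mol, lies inside the margin.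

How often such an estimate holds was counted on some computed cases of the class; for further cases it may hold less often.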